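Which bonds change when this chlorinated ring reacts with the alkyne?

Let us take it slowly and start at the reactant end of the path, with the reaction as drawn: `Cl[C:2]1=[CH:3][CH:5]=[CH:8][CH2:1][CH2:4]1.C[C:10]#[C:9]C>>Cl[c:2]1[cH:3][cH:5][cH:8][cH:1][cH:4]1.C/[CH:10]=[CH:9]\C`. On the left stands `Cl[C:2]1=[CH:3][CH:5]=[CH:8][CH2:1][CH2:4]1`, a ring of six carbon atoms. C2 carries the chlorine, the ring bonds C2-C3 and C5-C8 are drawn double, and C1 and C4 are neighbours in the ring, each with two hydrogens. One of each pair is named here after its carbon: H1 on C1, H4 on C4. Beside it stands `C[C:10]#[C:9]C`, with a triple bond between C10 and C9 and a methyl group on each of these two carbons.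

Now compare the two sides of the arrow. Two bonds form, H1-C10 and H4-C9, and two break, H1-C1 and C4-H4. On the right the ring is the benzene ring of `Cl[c:2]1[cH:3][cH:5][cH:8][cH:1][cH:4]1`, with the chlorine on C2, and C10-C9 is drawn double in `C/C=C\C`, where the two methyl groups stand on the same side.

As drawn, from left to right, this step is a transfer of two hydrogens from a cyclohexadiene to an alkyne, drawn as one step.

The drawing tells us which bonds change. It leaves open how the path runs, and for that we turn to the calculation. Two conventions come with its numbers. Here the level is B3LYP-D3(BJ)/def2-SVP in the gas phase, the energies are given in electronic energy and a barrier is counted from the complex of the two partners, unless something else is named. Also, by bond order is meant the Wiberg bond order in the IAO basis, by charge the IAO charge.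

Now keep your eye on H1 on C1 and H4 on C4, and on the two alkyne carbons C10 and C9. 2% of the way along the stretch of the path in which the bonds change, the electronic energy at B3LYP-D3(BJ)/def2-SVP in the gas phase lies 16.0 kcal/mol above the complex of the two partners; H1-C10 measures 1.94 Å (bond order 0.05), H4-C9 measures 1.96 Å (0.05), H1-C1 measures 1.11 Å (0.88), C4-H4 measures 1.10 Å (0.88).

Where does the transition state lie along this stretch? The transition state is reached at 41% of the stretch of the path in which the bonds change. How high is that point? In the calculation it carries a barrier of 31.3 kcal/mol in electronic energy above the complex of the two partners at B3LYP-D3(BJ)/def2-SVP in the gas phase. Beside it stands a barrier of 40.7 kcal/mol in electronic energy above the complex of the two partners at ωB97M-V/def2-TZVP//B3LYP-D3(BJ)/def2-SVP in the gas phase.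

How far have the four bonds come at that point? Early or late is judged here by the bond orders: on average the four forming and breaking bonds have come 37% of their way at the transition state (early under 40%, late over 60%), which makes it early; the place on the way, in per cent of the stretch, is a second measure. At the transition state, H1-C10, H4-C9, H1-C1 and C4-H4 are about equally far along.

Do the bonds change together or one after the other? Along the path H1-C10 and H4-C9 change together, and along the path H1-C1 and C4-H4 change together. The path has a single stage.

And what do H1-C10, H4-C9, H1-C1 and C4-H4 look like on the far side of the saddle point? 95% of the way along the stretch of the path in which the bonds change, the electronic energy at B3LYP-D3(BJ)/def2-SVP in the gas phase lies 15.5 kcal/mol below the complex of the two partners; H1-C10 measures 1.09 Å (bond order 0.89), H4-C9 measures 1.08 Å (0.88), H1-C1 measures 1.89 Å (0.05), C4-H4 measures 1.86 Å (0.05). At 95% of that stretch the path is not yet at its end: the energy there lies 28.6 kcal/mol above the minimum at the product end of the path. The calculation gives a reaction energy that comes to -44.1 kcal/mol in electronic energy between the minima at the two ends of the path at B3LYP-D3(BJ)/def2-SVP in the gas phase.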